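`O=[C:6]=[C:7](Cl)Cl.Clc1cccc(C[C:3]#[CH:9])c1`

Two bonds have to be made, C7-C3 and C6-C9, and two multiple bonds each give up one bond, C7-C6 and C9-C3, in the reaction `O=[C:6]=[C:7](Cl)Cl.Clc1cccc(C[C:3]#[CH:9])c1>>O=[C:6]1[C:7](Cl)(Cl)[C:3](Cc2cccc(Cl)c2)=[CH:9]1`. As drawn, from left to right, this step is a [2+2] cycloaddition of a ketene with an alkyne to a cyclobutenone. The ketene partner, `O=[C:6]=[C:7](Cl)Cl`, is dichloroketene: its central carbon C6 carries the oxygen by a double bond and is joined by another double bond to C7, and C7 bears two chlorine atoms. The alkyne partner, `[CH:9]#[C:3]Cc1cccc(Cl)c1`, has its triple bond between C3 and C9. C9 is the terminal carbon and carries one hydrogen; C3 carries a methylene group, which links it to a benzene ring with a chlorine atom in the meta position. In the ketene, C7-C6 drops to a single bond. In the alkyne, C9-C3 drops to a double bond. The new bond C7-C3 joins the dichlorinated ketene carbon to the substituted alkyne carbon, and the new bond C6-C9 joins the carbonyl carbon to the terminal alkyne carbon. The product `O=[C:6]1[CH:9]=[C:3](Cc2cccc(Cl)c2)[C:7]1(Cl)Cl` contains a new four-membered ring of C6, C7, C3 and C9. In this ring C7 is a saturated carbon with two chlorine atoms, C6 is a ketone carbon, and the ring double bond links C3, with its methylene group, to C9, with its hydrogen. The geometries come from B3LYP-D3(BJ)/def2-SVP; the barriers, electronic energies in the gas phase, count from the separated molecules. -8.5 kcal/mol: by so much this step's barrier moves from B3LYP/def2-SVP, 15.9 kcal/mol, to B3LYP-D3(BJ)/def2-SVP, 7.4 kcal/mol. The moves of 102 steps computed alike in its class have the median -6.8 kcal/mol; eight of ten moves range from -9.3 kcal/mol to -4.7 kcal/mol: this step lies inside that span. For a next step of this class computed alike: add the class's median to the barrier at B3LYP/def2-SVP and allow for 2.5 kcal/mol: in eight of ten or more of these steps the sum lay that near the barrier at B3LYP-D3(BJ)/def2-SVP. If nothing is added, this step's barrier at B3LYP/def2-SVP is 8.5 kcal/mol off the one at B3LYP-D3(BJ)/def2-SVP; with the median added the sum reads 9.1 kcal/mol and misses by 1.7 kcal/mol: within the allowance. None of the 102 steps counted is this step.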